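In `C[C:7](=[S:2])[O:1][c:3]1ccc(C(=O)C(F)(F)F)cc1>>C[C:7]([S:2][c:3]1ccc(C(=O)C(F)(F)F)cc1)=[O:1]`, a methyl group stands on C7, and C3 is the ring carbon of a benzene ring that bears a trifluoroacetyl group in the para position. The step drawn here, read from left to right, is a 1,3 shift of an aryl group from oxygen to sulfur in O-aryl thiono compounds. The reactant, `C[C:7](=[S:2])[O:1][c:3]1ccc(C(=O)C(F)(F)F)cc1`, is an aryl ester of thioacetic acid in which the acyl carbon C7 is doubly bound to S2 and singly bound to O1, with O1 as the link to C3. The product, `C[C:7](=[O:1])[S:2][c:3]1ccc(C(=O)C(F)(F)F)cc1`, is its isomer, an aryl thioester in which C7 is doubly bound to O1 and singly bound to S2, with S2 as the link to C3. O1, C7 and S2 form a three-atom chain with C7 in the middle, and the two ends of that chain exchange their roles. The new bond on the product side is C3-S2, between the ring carbon and the sulfur atom. C3-O1 is gone, as C3 passes from O1 to S2. Within the chain, O1-C7 rises to a double bond and C7-S2 drops to a single bond. Each of the two ring neighbours of C3 carries a hydrogen atom. The trifluoroacetyl group consists of a ketone carbonyl whose carbon is joined to the ring and to a carbon bearing three fluorine atoms. The two levels differ in how the energy is computed, not in the structures: the geometries are those of B3LYP-D3(BJ)/def2-SVP; the comparison is of electronic energies in the gas phase; by reaction energy is meant the difference between the reactant and the product, each at its lowest located minimum. This step's reaction energy reads -10.8 kcal/mol at B3LYP-D3(BJ)/def2-SVP and -11.5 kcal/mol at ωB97M-V/def2-TZVP, a shift of -0.7 kcal/mol. Within the class, over 253 counted steps, the median shift is -1.4 kcal/mol, with eight of ten between -1.9 kcal/mol and -1.0 kcal/mol; this step is among those counted and lies over that span. Given a further step of the class, take 1.4 kcal/mol off its reaction energy at B3LYP-D3(BJ)/def2-SVP to estimate the one at ωB97M-V/def2-TZVP, with a margin of 0.5 kcal/mol (how far that span reaches from its median); it is the shift's spread that the margin measures: how near either level comes to the true value is another matter. For this step the rule yields -10.8 kcal/mol less 1.4 kcal/mol, that is -12.2 kcal/mol; the value computed at ωB97M-V/def2-TZVP is -11.5 kcal/mol; the two values lie 0.7 kcal/mol apart, outside the margin; taken over unchanged, the value at B3LYP-D3(BJ)/def2-SVP would lie just as far, 0.7 kcal/mol, from the one at ωB97M-V/def2-TZVP.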